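`[H]/[N:8]=[C:4](\C)[N:3]=[C:6](C)C`

One bond has to be made here, C6-N8, and nothing is cut outright. In the open chain `[H]/[N:8]=[C:4](\C)[N:3]=[C:6](C)C`, N8 is the terminal nitrogen that carries the hydrogen and is doubly bonded to C4. C4 bears a methyl group and is singly bonded to N3. N3 in turn is doubly bonded to C6, the carbon with two methyl groups. So the chain runs N8, C4, N3, C6, and its two ends are N8 and C6.

When C6-N8 forms, the double bonds have to move along. C6-N3 drops to a single bond. C4-N3 rises to a double bond. C4-N8 drops to a single bond, and N8 keeps its hydrogen. What comes out is `C[C:6]1(C)[N:3]=[C:4](C)[NH:8]1`, with C6 now holding two methyl groups and two nitrogens. At the saddle point the reacting atoms N8, C4, N3 and C6 form a ring of four atoms.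

For somebody who wants to use such a ring closure, the questions are plain ones. How high is the climb from the open chain to that saddle point? Where does the closed product lie in energy against the open chain? And how much do these numbers move when a different level is applied to the same stationary points?

A word on conventions comes before any energy: what follows is electronic energy at B3LYP-D3(BJ)/def2-SVP in the gas phase wherever nothing else is named, with each barrier counted from the minimum at the reactant end of the path. The saddle point and the minima on both sides were optimised there, and every other level named below is a single point on those structures.

For the climb at the geometry's own level the calculation gives a 35.0 kcal/mol barrier in electronic energy above the minimum at the reactant end of the path at B3LYP-D3(BJ)/def2-SVP in the gas phase. For the balance between chain and ring it gives a reaction energy of 10.8 kcal/mol in electronic energy between the minima at the two ends of the path at B3LYP-D3(BJ)/def2-SVP in the gas phase.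

Now comes the second of the three levels. The calculation then gives a 35.0 kcal/mol barrier in electronic energy above the minimum at the reactant end of the path at B3LYP/def2-SVP//B3LYP-D3(BJ)/def2-SVP in the gas phase, along with a reaction energy of 10.7 kcal/mol in electronic energy between the minima at the two ends of the path at B3LYP/def2-SVP//B3LYP-D3(BJ)/def2-SVP in the gas phase. On the barrier, at B3LYP-D3(BJ)/def2-SVP, in electronic energy, the D3(BJ) dispersion term moves the barrier, counted from the minimum at the reactant end of the path, by 0.1 kcal/mol, which counts as about the same.

The remaining level differs in both method and basis. Here the calculation gives a 36.5 kcal/mol barrier in electronic energy above the minimum at the reactant end of the path at M06-2X/def2-TZVP//B3LYP-D3(BJ)/def2-SVP in the gas phase. The ring closure comes with a reaction energy of 8.5 kcal/mol in electronic energy between the minima at the two ends of the path at M06-2X/def2-TZVP//B3LYP-D3(BJ)/def2-SVP in the gas phase. As for the barrier against the geometry's own level, going from B3LYP-D3(BJ)/def2-SVP to M06-2X/def2-TZVP//B3LYP-D3(BJ)/def2-SVP, in electronic energy in the gas phase, raises the barrier, counted from the minimum at the reactant end of the path, by 1.5 kcal/mol.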